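`C[N:4](O)[C:2](N)=O.C[CH:7](C)[CH3:6]`

Six atoms make up the ring in which the bonds change: C2, N4, H7, C7, C6 and H6. The whole step is `C[N:4](O)[C:2](N)=O.C[CH:7](C)[CH3:6]>>C[C:7](C)=[CH2:6].C[NH:4]O.N[CH:2]=O`.

What is bonded to what in the reactants? In `C[N:4](O)[C:2](N)=O` the carbonyl carbon C2 carries an amino group and the oxygen, and it is bonded to N4, which bears a methyl group and a hydroxyl group. In `C[CH:7](C)[CH3:6]` C7 carries two methyl groups and H7, and its neighbour C6 carries H6.

Which bonds have to change? H6-C2 forms and H7-N4 forms. C6-H6 breaks, C7-H7 breaks and N4-C2 breaks. In the drawn product `[CH2:6]=[C:7](C)C` C7-C6 rises to a double bond. The other two products are `CNO` and `NC=O`. Two hydrogen atoms thus go from the alkane to the two atoms of the amide bond, one to each.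

What is open? How long are the five bonds at the saddle point, how far has each come, and where does the heavy-atom bond N4-C2 stand beside the four bonds to hydrogen?

The RGD1 data set reports no path followed from this saddle point at a DFT level; it assigned the saddle point to this reaction with a trained classifier. The saddle point and the energies are the set's: electronic energies at B3LYP-D3/TZVP in the gas phase, each side as the set optimised it, each molecule on its own. Ours, at B3LYP-D3(BJ)/def2-SVP on the set's geometries, are the bond orders (Wiberg, IAO basis) and the IAO charges.

How long are the bonds? The optimised saddle point has H6-C2 at 1.32 Å and H7-N4 at 1.25 Å and C6-H6 at 1.39 Å and C7-H7 at 1.45 Å and N4-C2 at 1.55 Å at the transition state.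

How do the two new bonds to hydrogen compare? In bond order, the bond order of H6-C2 at the transition state, 0.47, and that of H7-N4, 0.51, are about the same, and H7-N4 and H6-C2 are about equally far along at the transition state.

How much is left of the two bonds from carbon to hydrogen? Here the bond order of C7-H7 at the transition state, 0.36, is smaller than that of C6-H6, 0.44.

Where does the bond between N4 and C2 stand? The calculation finds that N4-C2 has made 30% of its change in bond order at the transition state. Beside the new bond at the same nitrogen, H7-N4 is further along than N4-C2 at the transition state. Beside the new bond at the carbonyl carbon, at the transition state, N4-C2 is less advanced than H6-C2.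

What has become of the bond between C7 and C6? The saddle point shows C7-C6 with a bond order of 1.31 at the transition state.

Does the saddle point look like the reactants or like the products? Over the whole ring, on average the several forming and breaking bonds stand at 51% of their change in bond order at the transition state, and the transition state is central.

How high is the barrier? The computed climb is a barrier above the separate reactants that comes to 84.4 kcal/mol.

How do the two sides compare in energy? The step has a 31.9 kcal/mol reaction energy.

How high is the way back? For the reverse reaction the calculation gives a reverse barrier of 52.5 kcal/mol above the separate products.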